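How far apart are the two pairs of atoms that trade partners, oxygen with carbon and carbon with bromine, at the saddle point of this step? Let us put it on the board and read it slowly: `O=C(c1cccc([N+](=O)[O-])c1)c1c(=O)c2ccccc2o[c:8]1[O-:2].C=C[CH2:1][Br:9]>>C=C[CH2:1][O:2][c:8]1oc2ccccc2c(=O)c1C(=O)c1cccc([N+](=O)[O-])c1.[Br-:9]`. The step is a halide displacement at carbon by an aryloxide.

We begin with the left side. In the substrate, O2 carries the formal negative charge and sits on C8. C8 belongs to a six-membered ring that holds one ring oxygen and is fused to a benzene ring. C8 is bonded to that ring oxygen and to a neighbouring ring carbon, which bears a benzoyl group with a nitro group at its meta position. In the allyl bromide, C1 is a methylene carbon between the vinyl group and Br9.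

Now we compare the two sides. The bond O2-C1 forms and the bond C1-Br9 breaks. In the product, O2 is joined to both C8 and C1, and Br9 stands alone as bromide.

So what do we want to know? How long are the two reacting bonds at the saddle point, and how much bond does each retain or possess there? We write the lengths in a row: the optimised structures have C1-Br9 at 1.97 Å at the path's start, and beside it O2-C1 at 1.86 Å and C1-Br9 at 2.71 Å in the transition structure. The row closes with O2-C1 measuring 1.47 Å in the path's last minimum.

A word on terms: charges and Wiberg bond orders were computed with GFN2-xTB. What bond orders go with those lengths? We find an O2-C1 bond order of 0.45 at the transition state beside a C1-Br9 bond order of 0.28. And what of the other bond at O2? The computation returns a C8-O2 bond order of 1.36.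

As drawn, the substrate is the anion and the allyl bromide is neutral. Which way does charge move between them? The substrate has given up charge at the transition state, and the allyl bromide has taken up charge at the transition state.

That leaves the height of the step. The neural network potential OrbMol v2 yielded both energies and geometries. For the energy, counting starts at the complex of the two partners, in gas-phase electronic energy, save where noted. The computation gives a 24.6 kcal/mol barrier for this step. The path started from one starting conformer. The potential was built to copy ωB97M-V with def2-TZVPD.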